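The forecaster reasoned that an ammonium nitrogen next to an alkoxide oxygen should be very costly in the gas phase. The structures in question are these: `c1ccc(c(S(=O)(N2[C@H](C(C)(C)C)C[C@@H]([C@@]([O-:6])([NH2+:8]CCC)OCC(F)(F)F)[C@@H]2c2ccc(Cl)cc2)=O)c1)C.c1[nH:1][c:2](=[O:9])ccc1>>c1cc(ccc1Cl)[C@H]1[C@H]([C@]([NH:8]CCC)([OH:6])OCC(F)(F)F)C[C@@H](C(C)(C)C)N1S(=O)(=O)c1ccccc1C.[OH:9][c:2]1cccc[n:1]1`. As drawn, the step is a proton relay through 2-pyridone that turns a zwitterionic tetrahedral adduct into the neutral form.

The drawing can be read plainly. In the substrate N8 carries H8 and a formal plus charge, and O6 carries a formal minus charge. Their shared carbon also bears a trifluoroethoxy group and a five-membered ring containing nitrogen. That ring holds a chlorophenyl group, a tert-butyl group and a sulfonyl group on its nitrogen. In the pyridone N1 carries H1, and O9 is the carbonyl oxygen on C2. Four bonds change as drawn: N8-H8 and N1-H1 break, while O6-H1 and H8-O9 form. In the products O6 is a hydroxyl oxygen, N8 is a neutral amine nitrogen, O9 bears the former H8, and N1 carries no hydrogen.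

The forecaster reasoned that neutralising those charges should release a great deal of energy. It expected an early transition state and a barrier that should be very small. The forecaster judged that the alkoxide at O6 should pull hardest on H1. The N1-H1 bond should then be well stretched at the transition state, with H1 near the middle of its transfer. The forecaster reasoned that O9 should become basic enough to take H8 only once the ring gained negative charge. It expected the N8-H8 bond to be stretched only modestly beyond a normal ammonium bond.

Now for the calculation. The source of the energies and coordinates is OrbMol v2, a neural network potential. Energies are gas-phase electronic energy, counted from the minimum at the start of the path; at the start of the path the molecules lie together as a single complex.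

How high is the step? It has a barrier of 4.8 kcal/mol. The blind guess of 2.5 kcal/mol for the barrier proved 2.3 kcal/mol too low. The overall balance of the step is a reaction energy that comes to -3.1 kcal/mol between the minima at either end, the products staying together as one complex. Just one starting conformer and arrangement of the partners was followed.

Next come the bonds to the two oxygens that receive a proton. O6-H1 at the saddle, 1.14 Å, is shorter than H8-O9, 1.41 Å. In the products the computation yields O6-H1 measuring 0.99 Å in the path's last minimum and an H8-O9 distance of 1.00 Å in the path's last minimum.

GFN2-xTB gave the Wiberg bond orders. The saddle point has an O6-H1 bond order of 0.51 at the saddle point and an H8-O9 bond order of 0.25. On the nitrogen side the same structure has an N8-H8 bond order of 0.63 and an N1-H1 bond order of 0.36. The ring's link to O9 stands at an O9-C2 bond order of 1.36.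

That leaves the two distances to nitrogen. On N8 the calculation gives an N8-H8 separation of 1.05 Å at the reactant end and an N8-H8 distance of 1.14 Å at the transition state. The forecast of 1.11 Å for N8-H8 proved 0.03 Å too short. For N1 in the pyridone, the optimised structures have an N1-H1 length of 1.05 Å at the path's start and an N1-H1 distance of 1.35 Å at the saddle. The guess of 1.28 Å for N1-H1 proved 0.07 Å too short. The potential was built to copy ωB97M-V with def2-TZVPD. To agree with DFT on steps of this kind, the energy of the saddle point was lowered by three tenths of a kcal/mol. The electronic energies include no zero-point energy, and a hydrogen moves in this step.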